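I start with what has to be broken and remade in `CO[C:2]1=[C:1](c2ncco2)[CH2:5][S:6](=O)(=O)[CH2:7]1>>CO[C:2]([C:1](c1ncco1)=[CH2:5])=[CH2:7].O=[S:6]=O`. C5-S6 breaks. C7-S6 breaks. That is the whole list of bonds lost. Nothing new is joined between atoms that stood apart. The other three changes sit in the carbon chain. C5-C1 rises to a double bond. C2-C7 rises to a double bond. C1-C2 drops to a single bond.

I check that against the drawing. The reactant holds a five-membered ring of one sulfur and four carbons. The sulfur carries two oxygens, and these stay on it. C5 and C7 are the two methylene carbons bonded to S6. C5 is also joined to C1, and C7 to C2. C1 and C2 are the ring carbons joined by the double bond. C2 bears the methoxy group. C1 bears a second ring, with one nitrogen and one oxygen in it. Both substituents stay on their carbons on the right-hand side. So C5, C1, C2 and C7 remain connected, as an open chain with a methylene end at each terminus. I count the double bonds among those four carbons: one on the left, two on the right. S6 has four neighbours on the left and two on the right, its two oxygens. The right-hand side holds two species, the open chain and sulfur dioxide.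

As drawn, from left to right, this step is a cheletropic loss of sulfur dioxide from a 3-sulfolene to a diene.

Now for what is open. How high is the pass between the two ends? Where along the path does the transition state stand? Do C5-S6 and C7-S6 change together or one after the other? I commit to no answer yet. I walk the path from the reactant end.

I need my terms in place. What follows is electronic energy at B3LYP-D3(BJ)/def2-SVP in the gas phase wherever nothing else is named, with each barrier counted from the minimum at the reactant end of the path. The charges are IAO charges and the bond orders are of Wiberg's kind, in the IAO basis.

My eye goes to the sulfur and its two carbon neighbours. In the calculation, 2% into the stretch of the path in which the bonds change, the electronic energy at B3LYP-D3(BJ)/def2-SVP in the gas phase stands at 6.3 kcal/mol above the minimum at the reactant end of the path; C5-S6 is 1.89 Å long (bond order 0.71), C7-S6 is 1.86 Å long (0.71).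

Next I look for the top of the pass. The transition state comes at 52% of the stretch of the path in which the bonds change. Judged by how far the bond changes have come, the transition state is central. The path has a single stage. The climb comes out as a 20.6 kcal/mol barrier in electronic energy above the minimum at the reactant end of the path at B3LYP-D3(BJ)/def2-SVP in the gas phase. Beside it stands a 34.3 kcal/mol barrier in electronic energy above the minimum at the reactant end of the path at ωB97M-V/def2-TZVP//B3LYP-D3(BJ)/def2-SVP in the gas phase.

Back to the two bonds to sulfur, and my question on their order. C5-S6 reaches half of its change at 44% of the stretch of the path in which the bonds change. C7-S6 reaches half of its change at 56% of that stretch.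

I go past the saddle point and look at the same sulfur and the same two carbons again. 98% into the stretch of the path in which the bonds change, the electronic energy at B3LYP-D3(BJ)/def2-SVP in the gas phase stands at 9.9 kcal/mol above the minimum at the reactant end of the path; C5-S6 is 2.89 Å long (bond order 0.04), C7-S6 is 2.65 Å long (0.12). The point at 98% of that stretch is not the path's end: its energy stands 10.3 kcal/mol above the minimum at the product end of the path. For the whole step the calculation gives a -0.4 kcal/mol reaction energy in electronic energy between the minima at the two ends of the path at B3LYP-D3(BJ)/def2-SVP in the gas phase. The def2-SVP basis is too small for the bonds of oxidised sulfur. With the geometries unchanged, a better level, ωB97M-V/def2-TZVP, gives this step a reaction energy of +12.0 kcal/mol. In electronic energy the step is therefore uphill, not downhill.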